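What barrier belongs to the step `Clc1cccc(-c2ccc[c:6]([N+:8]#[C-:1])c2)c1>>Clc1cccc(-c2ccc[c:6]([C:1]#[N:8])c2)c1`, and what do I allow for on a next step of the same class?

Let us begin with the bonds: C6-C1 has to be made and C6-N8 has to be broken. The step drawn here, read from left to right, is a rearrangement of an isocyanide to a nitrile.

Now take the left-hand structure. It holds two benzene rings, each of six carbons, joined by one carbon-carbon single bond. C6 is a carbon of one of these rings, and it carries the isocyanide group. Read along that ring from C6: one ring carbon bearing hydrogen stands between C6 and the carbon of the link to the second ring, so the isocyanide group and the link are meta to each other. The second ring carries a chlorine, also meta to the link. At the reacting end, N8 is attached to C6 and joined by a triple bond to C1, the terminal atom. As drawn, N8 bears a formal positive charge and C1 a formal negative charge, and C1 has no other neighbour. C1 and N8 are triply bonded on both sides of the arrow, so what changes is which of these two atoms holds C6. The chlorine, the second ring and the link between the rings are drawn identically on both sides. In the product, C6 bears C1 through the new bond, C1 carries the triple bond to N8, N8 is now the terminal atom, and the structure is drawn with neutral atoms throughout.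

On geometries from B3LYP-D3(BJ)/def2-SVP throughout: electronic energies in the gas phase, with barriers from the reactant at its lowest located minimum. 42.2 kcal/mol at B3LYP-D3(BJ)/def2-SVP, 37.1 kcal/mol at ωB97M-V/def2-TZVP: this step's barrier moves by -5.1 kcal/mol between the two. Over 192 steps of the class, computed alike, that change has a median of -5.0 kcal/mol; its middle eight tenths run from -5.7 kcal/mol to -4.8 kcal/mol: this step lies inside that span. For a next step of this class computed alike: add the class's median to the barrier at B3LYP-D3(BJ)/def2-SVP and allow for 0.7 kcal/mol: so near the sum came to the barrier at ωB97M-V/def2-TZVP in eight of ten or more of these steps. For this step too the sum came within the allowance: 37.2 kcal/mol, 0.1 kcal/mol from its barrier at ωB97M-V/def2-TZVP.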